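A: Here is my step, `COC(=O)[c:11]1[n:6][cH:10][cH:1][n:2][n:8]1.CC[C:3](C)=[CH2:9]>>CC[C@@:3]1(C)[C@@:11]2(C(=O)OC)[N:6]=[CH:10][C@H:1]([N:2]=[N:8]2)[CH2:9]1`: how far does its barrier differ from one level of theory to the next?

B: Let us begin with the bonds. Two bonds have to be made, C11-C3 and C1-C9. No bond is drawn as breaking, yet several change. C3-C9 drops to a single bond. N8-N2 rises to a double bond, and N6-C10 rises to a double bond as well. Now look at the six-membered ring on the left of the arrow: C11 and C1 stand opposite each other in it. C11 carries the ester group and C1 carries a hydrogen. In the other molecule, C3 carries a methyl and an ethyl group, and C9 is a methylene end. In the product, three two-atom bridges join C11 and C1: N8 and N2, N6 and C10, C3 and C9.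

The step drawn here, read from left to right, is a Diels-Alder reaction of an azine with an alkene.

The saddle point and the minima on both sides were optimised at B3LYP-D3(BJ)/def2-SVP, and every other level here is a single point on those geometries. That leaves three open questions. How high is the barrier at the level of the geometry? What does each other level do to it? Where does the reaction energy come out at each level?

For the energies, what follows is electronic energy at B3LYP-D3(BJ)/def2-SVP in the gas phase wherever nothing else is named, with each barrier counted from the separated molecules.

Take the shifts one at a time, beginning with this one: in electronic energy in the gas phase, the change from B3LYP-D3(BJ)/def2-SVP to B3LYP/6-31G(d)//B3LYP-D3(BJ)/def2-SVP raises the barrier, counted from the separated molecules, by 12.1 kcal/mol. Next comes the dispersion term: at B3LYP-D3(BJ)/def2-SVP, in electronic energy, the D3(BJ) dispersion term lowers the barrier, counted from the separated molecules, by 12.6 kcal/mol. A different pair of levels enters now: in electronic energy in the gas phase, the change from B3LYP-D3(BJ)/def2-SVP to PBE0-D3(BJ)/def2-SVP//B3LYP-D3(BJ)/def2-SVP lowers the barrier, counted from the separated molecules, by 3.0 kcal/mol. Then another basis set appears: in electronic energy in the gas phase, the change from B3LYP-D3(BJ)/def2-SVP to PBE0-D3(BJ)/def2-TZVP//B3LYP-D3(BJ)/def2-SVP raises the barrier, counted from the separated molecules, by 1.2 kcal/mol. One more level closes the series: in electronic energy in the gas phase, the change from B3LYP-D3(BJ)/def2-SVP to ωB97X-D/6-311+G(d,p)//B3LYP-D3(BJ)/def2-SVP raises the barrier, counted from the separated molecules, by 4.8 kcal/mol.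

Now the barriers themselves, opening with the level of the geometry: with the saddle point and the minima on both sides kept as optimised at B3LYP-D3(BJ)/def2-SVP, the barrier in electronic energy above the separated molecules in the gas phase comes to 12.0 kcal/mol at B3LYP-D3(BJ)/def2-SVP, 24.1 kcal/mol at B3LYP/6-31G(d), 24.6 kcal/mol at B3LYP/def2-SVP, 9.0 kcal/mol at PBE0-D3(BJ)/def2-SVP, 13.3 kcal/mol at PBE0-D3(BJ)/def2-TZVP and 16.8 kcal/mol at ωB97X-D/6-311+G(d,p).

Now the reaction energies, in the same order. The level of the geometry has a reaction energy in electronic energy between the separate, relaxed molecules of the two sides at B3LYP-D3(BJ)/def2-SVP in the gas phase that comes to -14.2 kcal/mol. The next two levels bring a reaction energy in electronic energy between the separate, relaxed molecules of the two sides at B3LYP/6-31G(d)//B3LYP-D3(BJ)/def2-SVP in the gas phase that comes to -2.5 kcal/mol and a reaction energy in electronic energy between the separate, relaxed molecules of the two sides at B3LYP/def2-SVP//B3LYP-D3(BJ)/def2-SVP in the gas phase that comes to -1.5 kcal/mol. Then come a reaction energy in electronic energy between the separate, relaxed molecules of the two sides at PBE0-D3(BJ)/def2-SVP//B3LYP-D3(BJ)/def2-SVP in the gas phase that comes to -23.4 kcal/mol and a reaction energy in electronic energy between the separate, relaxed molecules of the two sides at PBE0-D3(BJ)/def2-TZVP//B3LYP-D3(BJ)/def2-SVP in the gas phase that comes to -18.3 kcal/mol. The series closes with a reaction energy in electronic energy between the separate, relaxed molecules of the two sides at ωB97X-D/6-311+G(d,p)//B3LYP-D3(BJ)/def2-SVP in the gas phase that comes to -17.5 kcal/mol.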